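The forecaster's first look fell on this step: `CC(C)(C)c1cc[c:2]2c(c1)[c:5]([C:6](=[O:1])[O-:4])[n:7][o:10]2>>CC(C)(C)c1cc[c:2]([O-:10])c([C:5]#[N:7])c1.[C:6](=[O:1])=[O:4]`. It thought that the carboxylate would leave as carbon dioxide while the weak N7-O10 bond opened, with no intermediate on the way.

The step drawn here, read from left to right, is a Kemp decarboxylation, in which a 1,2-benzisoxazole-3-carboxylate loses carbon dioxide in one step as the N-O bond breaks.

What can be read off the drawing? C6 of the carboxylate stands on C5 of the five-membered ring, N7 joins C5 to O10, and O10 stands on C2 of the benzene ring. C6-C5 and N7-O10 break, C5-N7 rises to a triple bond, O4-C6 rises to a double bond, and O10 ends as the oxygen of a phenoxide beside a cyano group.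

How high should the barrier be? The forecaster reasoned that three things would govern it: the weak N7-O10 bond, the stable carbon dioxide and the strong new triple bond. It argued that the medium would solvate the carboxylate poorly and would raise the reactant. The charge-delocalized transition state should then be relatively favorable, and the forecaster concluded that this would keep the barrier down.

What should the transition state look like? The forecaster expected C6-C5 to lead and to be strongly stretched. It reasoned that N7-O10 would stretch by less, since the electron flow behind its cleavage would grow strong only once C6-C5 was largely gone. The forecaster concluded that the transition state would sit roughly midway between reactant and products.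

The calculation locates a transition state with a single imaginary frequency of 404i cm-1. The first bond to ask about is the one to the carboxylate. The optimised structures run from C6-C5 at 1.53 Å at the reactant end of the path to C6-C5 at 1.81 Å at the transition state. The forecast of 2.05 Å for C6-C5 is 0.24 Å longer than the calculated value.

Now the bond inside the ring. Here the path runs from N7-O10 at 1.40 Å at the reactant end of the path to N7-O10 at 2.14 Å at the transition state. The forecast of 1.65 Å for N7-O10 is 0.49 Å shorter than the calculated value.

What is the character of the transition state as a whole? By bond order is meant the Wiberg bond order in the IAO basis, by charge the IAO charge, at B3LYP-D3(BJ)/ma-def2-SVP (with p functions on hydrogen). The two breaking bonds appear as C6-C5 with a bond order of 0.50 at the transition state and N7-O10 with a bond order of 0.35. In the ring fragment the calculation has C5-N7 with a bond order of 2.14 and O10-C2 with a bond order of 1.34. The departing carbon dioxide unit has O4-C6 with a bond order of 1.66 and C6-O1 with a bond order of 1.66. C6-C5 stands at 46% of its change in bond order, while N7-O10 stands at 68% of its change in bond order. On average the two breaking bonds stand at 57% of their change in bond order. The blind forecast that the transition state would be central holds: the transition state is central. At the transition state, N7-O10 is further along than C6-C5, and along the path N7-O10 changes before C6-C5. The blind forecast that C6-C5 would lead does not hold.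

How high is the climb, then? What follows is free energy (low modes after Grimme, 1 atm) at ωB97M-V/def2-TZVP on geometries from B3LYP-D3(BJ)/ma-def2-SVP (with p functions on hydrogen) in a conductor-like polarizable continuum model of acetonitrile wherever nothing else is named, with each barrier counted from the minimum at the reactant end of the path; the geometries were optimised in that medium too. For the step from end to end the calculation gives a reaction energy in free energy (low modes after Grimme, 1 atm) between the minima at the two ends of the path at ωB97M-V/def2-TZVP//B3LYP-D3(BJ)/ma-def2-SVP (with p functions on hydrogen) in a conductor-like polarizable continuum model of acetonitrile that comes to -29.9 kcal/mol. The way over the saddle point carries a barrier in free energy (low modes after Grimme, 1 atm) above the minimum at the reactant end of the path at ωB97M-V/def2-TZVP//B3LYP-D3(BJ)/ma-def2-SVP (with p functions on hydrogen) in a conductor-like polarizable continuum model of acetonitrile that comes to 25.6 kcal/mol. The blind forecast of 19.0 kcal/mol for the barrier in free energy (low modes after Grimme, 1 atm) above the minimum at the reactant end of the path at ωB97M-V/def2-TZVP//B3LYP-D3(BJ)/ma-def2-SVP (with p functions on hydrogen) in a conductor-like polarizable continuum model of acetonitrile lies 6.6 kcal/mol under the calculated value.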